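`N(C[C@H]1[C@H]([CH2:6][N:7]([C:2](=[O:4])[c:5]2[cH:3]cc(c(c2)Cl)F)[CH2:1]1)CO)(CCN(C)C)C`

Carbonyl carbon C2 bears oxygen O4 and the aryl carbon C5, and nitrogen N7 carries C1 and C6, the methylene carbons of a pyrrolidine ring: `N(C[C@H]1[C@H]([CH2:6][N:7]([C:2](=[O:4])[c:5]2[cH:3]cc(c(c2)Cl)F)[CH2:1]1)CO)(CCN(C)C)C`. The moving part is C2-N7, the bond between that carbonyl carbon and the ring nitrogen. The step is a rotation around the carbon-nitrogen bond of a tertiary amide. Chlorine and fluorine sit on the aryl ring away from C5, while a hydroxymethyl group and an aminoalkyl chain occupy the ring carbons one bond beyond C6 and C1. The origin of energies and geometries is a neural network potential named OrbMol v2.

The forecaster began from the nitrogen donating into the carbonyl, a donation that rotation had to break, and pictured the ring standing across the carbonyl plane at the transition state with the nitrogen pyramidalising. A pyrrolidine nitrogen was judged a good donor, held fairly planar by its tied-back ring, and this argued for slightly stiffer rotation than in open dialkyl amides. The aryl group pulled the other way, since it competed weakly for the carbonyl and its twist destabilised the start. With neither aryl position next to C2 substituted, the ring could relax, and the remote chlorine and fluorine were thought to raise the barrier slightly by making the carbonyl more demanding of donation. C1 and C6 were treated as nearly equivalent, which placed start and end close in energy, with the side chains adding only small contacts. With nothing around the molecule to stabilise its polar ground state, the forecaster settled on a moderate barrier and had the axis stretching as the donation was lost.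

Barriers start from the starting minimum, in gas-phase electronic energy. The calculated step carries a barrier of 13.6 kcal/mol. The barrier belongs to a single starting conformer. The end minus the start comes to -0.1 kcal/mol, and the two count as level. Just one of the two paths over the top was followed. The side of O4 is held by C1 in the first minimum and by C6 in the second minimum. The torsion O4-C2-N7-C1 is about 5° in the first minimum, 64° in the transition state and about 160° in the second minimum, and at the saddle point the torsion angle O4-C2-N7-C6 comes to -59°; it is about -165° in the first minimum and about 0° in the second minimum. At the saddle point both groups on N7 lean toward O4, one on each face of the carbonyl plane, and the sum of the three bond angles at N7 reads about 335° in the transition state, against 359° in the first minimum and 356° in the second minimum. C2-N7 runs from 1.35 Å through 1.43 Å at the transition state to 1.36 Å. C2-O4 measures 1.21 Å in the transition structure, against 1.22 Å in the first minimum and 1.22 Å in the second minimum. The group joined through C2-C5 turns as well: the tilt about C2-C5, counted from flat, reads about 0° at the transition state, against about 45° in the first minimum and about 35° in the second minimum. C2-C5 runs from 1.50 Å in the first minimum to 1.49 Å at the saddle point and to 1.50 Å in the second minimum. The potential imitates ωB97M-V with def2-TZVPD. On the barrier the forecaster offered 14.5 kcal/mol, which is 0.9 kcal/mol too high, and the forecast of 1.44 Å for the axis at the transition state proved 0.01 Å too long.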